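`[N-:2]=[N+:7]=[O:5].Cc1ccc([C:8]#[C:6]C)cc1`

Which of the bonds O5-C8, N2-C6, O5-N7 and C8-C6 have to be made, and which have to lose bond order, across `[N-:2]=[N+:7]=[O:5].Cc1ccc([C:8]#[C:6]C)cc1>>Cc1ccc(-[c:8]2[o:5][n:7][n:2][c:6]2C)cc1`?

As drawn, from left to right, this step is a 1,3-dipolar cycloaddition of nitrous oxide to an alkyne.

What are the molecules on the left? Nitrous oxide is a chain of three atoms, N2, N7 and O5, joined by two double bonds, with a formal negative charge on N2 and a formal positive charge on N7. The other partner is an alkyne, with a triple bond between C8 and C6. A benzene ring stands on C8 and carries a methyl group para to the alkyne; a second methyl group stands on C6.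

What stands on the right? There is one uncharged molecule, an oxadiazole whose five-membered ring runs O5, N7, N2, C6, C8.

Which bonds are new? O5-C8 forms between the oxygen end of nitrous oxide and the alkyne carbon that bears the benzene ring. N2-C6 forms between the nitrogen end and the alkyne carbon that bears the methyl group.

Which bonds are gone? No atom pair bonded on the left is parted on the right. O5-N7 drops to a single bond, and C8-C6, drawn triple in the alkyne, becomes a bond of the new ring.

A reaction energy here is the product side's energy less the reactant side's, taken between the separate, relaxed molecules of the two sides; the class is one in which two molecules become one; everything here is at B3LYP-D3(BJ)/def2-SVP in the gas phase, the geometries and harmonic frequencies too; each species counts as an ideal gas at 1 atm, 298.15 K.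

In electronic energy the reaction energy is -44.3 kcal/mol, in free energy -27.0 kcal/mol: this step's correction comes to +17.3 kcal/mol.

+15.3 kcal/mol is the entropy term by itself: two freely moving molecules have become one, which trades translation and rotation for vibration; zero-point energy and thermal enthalpy make up the other +2.0 kcal/mol of the correction.

Leaving the class aside and counting all 22,021 computed steps in which two molecules become one, none larger than 28 non-hydrogen atoms, around a median of +18.1 kcal/mol, four in five of the corrections lie from +16.1 kcal/mol to +19.7 kcal/mol; for a step whose class is not counted, that gives: electronic reaction energy plus 18.1 kcal/mol, margin 2.0 kcal/mol. The margin is too narrow for some kinds of joining, though, whose correction is only about 15 kcal/mol.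

For the 56 steps counted in this class alone the correction has a median of +15.6 kcal/mol and spans +14.5 kcal/mol to +16.6 kcal/mol in four cases of five; this step lies over that range.

The reaction energy in free energy of a further step of this class is estimated by its electronic reaction energy plus 15.6 kcal/mol, the margin being 1.1 kcal/mol, that range's farthest reach from its median; what the margin covers is the correction's spread, not the error of a reaction energy.

Here the rule by the count of molecules yields -26.2 kcal/mol and the calculation -27.0 kcal/mol: a gap of 0.8 kcal/mol, inside that rule's margin of 2.0 kcal/mol.

By the class's rule the estimate is -44.3 kcal/mol plus 15.6 kcal/mol, or -28.7 kcal/mol: a gap of 1.7 kcal/mol to the computed -27.0 kcal/mol, outside that rule's margin of 1.1 kcal/mol; the nearer estimate is the coarser one.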